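The reactant `C[CH:8]([CH:2]=O)[C:6](=O)[O:1]N` carries three groups on one carbon. C8 bears a methyl group, the formyl carbon C2 and the acyl carbon C6. C6 in turn is double-bonded to an oxygen and single-bonded to O1, and O1 carries an amino group. The labelled reaction is `C[CH:8]([CH:2]=O)[C:6](=O)[O:1]N>>C[CH:8]=[C:6]=O.N[O:1][CH:2]=O`. Between O1 and C2 stand C6 and C8, so the reacting atoms C2, C8, C6 and O1 can close a ring of four atoms at the transition state. One bond forms, C2-O1. Two bonds break, C8-C2 and C6-O1. The bond C8-C6 rises to a double bond. The formyl group thus moves from carbon to oxygen, and the molecule falls apart into the ketene `CC=C=O` and the formate `NOC=O`.

From the structures alone, a forecaster expected a costly step. The forecaster reasoned that a shift through four centres is an awkward arrangement. It thought that the nitrogen on O1 would weaken the acyl-oxygen bond and make O1 a competent nucleophile. It reasoned that the methyl group on C8 would stabilise the developing ketene, so it expected the barrier to come down somewhat from its starting estimate. On the sequence, the forecaster pictured O1 attacking C2 as the opening event. The forecaster judged the carbon-carbon bond strong and unpolarised, so it expected C8-C2 to give way only once O1 was attached. The path should therefore run in two phases, attachment of O1 and then a separate cleavage with flattening of the ketene. The forecaster expected the transition state to lie around the middle of the path.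

To follow the path, two conventions are needed. For the energies, what follows is electronic energy at B3LYP-D3(BJ)/def2-SVP in the gas phase wherever nothing else is named, with each barrier counted from the minimum at the reactant end of the path. For the bonding, the bond orders are of Wiberg's kind, in the IAO basis and the charges are IAO charges.

The place to start is the four-atom ring at the reactant end, with the distance from O1 to C2 and the two bonds that must go: 1% into the stretch of the path in which the bonds change, the electronic energy at B3LYP-D3(BJ)/def2-SVP in the gas phase stands at 17.1 kcal/mol above the minimum at the reactant end of the path; C2-O1 is 2.25 Å long (bond order 0.05), C8-C2 is 1.59 Å long (0.90), C6-O1 is 1.36 Å long (1.03).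

The next thing to look for is the top of the path. In the calculation, the transition state lies at 53% of the stretch of the path in which the bonds change. The climb comes out as a barrier of 57.2 kcal/mol in electronic energy above the minimum at the reactant end of the path at B3LYP-D3(BJ)/def2-SVP in the gas phase. A single-point energy on the same geometry yields a barrier of 61.4 kcal/mol in electronic energy above the minimum at the reactant end of the path at ωB97M-V/def2-TZVP//B3LYP-D3(BJ)/def2-SVP in the gas phase. On the height, the blind forecast of 38.0 kcal/mol for the barrier in electronic energy above the minimum at the reactant end of the path at B3LYP-D3(BJ)/def2-SVP in the gas phase was 19.2 kcal/mol too low. As for the place of the saddle point, the blind forecast that the transition state would be central holds: judged by how far the bond changes have come, the transition state is central.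

How do the three bonds share the stretch? Along the computed path, C8-C2 is half changed at 43% of the stretch of the path in which the bonds change, and C2-O1 is half changed at 52% of that stretch. For the acyl-oxygen bond, C6-O1 is half changed at 52% of that stretch. The blind forecast that C2-O1 would change before C8-C2 along the path is one that the numbers lean against: they put C8-C2 ahead, though not by enough on every measure for a firm call. Concerning the shape of the path, the forecast that the path would run in two stages does not hold: along the path the bonds change in one stage.

What remains is the product end, where the formyl carbon sits on O1 and the two fragments stand apart: 98% into the stretch of the path in which the bonds change, the electronic energy at B3LYP-D3(BJ)/def2-SVP in the gas phase stands at 34.5 kcal/mol above the minimum at the reactant end of the path; C2-O1 is 1.38 Å long (bond order 0.97), C8-C2 is 2.74 Å long (0.02), C6-O1 is 2.31 Å long (0.07).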